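`C[S@@+:8]([CH2-:7])[CH2:4][CH3:5]`

Three bonds have to be made or broken, H5-C7, H5-C5 and C4-S8, in the reaction as drawn, `C[S@@+:8]([CH2-:7])[CH2:4][CH3:5]>>C[S:8][CH3:7].[CH2:4]=[CH2:5]`. The step drawn here, read from left to right, is an alpha',beta elimination of a free sulfonium ylide over five centres, the ylide carbon taking the beta hydrogen, giving an alkene and a sulfide. The reactant is a neutral ylide. Its S8 bears a formal positive charge and three carbon groups: a methyl group, the methylene carbon C7 with its formal negative charge, and an ethyl group attached through C4. S8 is drawn as a stereocentre. C4 bears two hydrogens, and C5, the terminal carbon of the ethyl group, holds H5 among its three hydrogens. H5-C7 is the new bond: H5 passes from C5 to C7, and H5-C5 is lost. C4-S8 breaks as well. C4-C5 rises to a double bond. The product side holds two separate neutral molecules. One is dimethyl sulfide, in which C7 is a methyl carbon with three hydrogens and S8 has two carbon partners. The other is ethene, made of C4 and C5, each with two hydrogens. The geometries come from B3LYP-D3(BJ)/def2-SVP and stay the same at both levels; all energies are electronic energies in the gas phase; reaction energies are differences between the separate, relaxed molecules of the two sides. This step's reaction energy reads -34.3 kcal/mol at B3LYP/def2-SVP and -29.0 kcal/mol at B3LYP-D3(BJ)/def2-SVP, a shift of +5.3 kcal/mol. Over 50 counted steps of this class, shifts run from +5.0 kcal/mol to +9.6 kcal/mol in eight cases of ten, with a median of +7.3 kcal/mol; among those counted, this step lies inside that span. For a further step in this class, the reaction energy at B3LYP-D3(BJ)/def2-SVP is estimated as the one at B3LYP/def2-SVP plus 7.3 kcal/mol, with a margin of 2.3 kcal/mol, that span's farthest reach from its median; the margin is on the shift between the two levels alone, not on how accurate either level is. Applied to this step, the rule turns -34.3 kcal/mol into -27.0 kcal/mol (plus 7.3 kcal/mol); the calculation at B3LYP-D3(BJ)/def2-SVP has -29.0 kcal/mol; the difference, 2.0 kcal/mol, is inside the margin.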